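`CN(C)CCNc1n[c:7]([F:6])[c:3](-[c:9]2[n:1]n(Cc3ccc(C#N)cc3)c(=O)c3ccc[cH:5][c:4]32)[cH:8]c1Cl`

A: The part that moves is the single bond C3-C9, the only link between a pyridine ring and a phthalazinone. Here is the whole molecule: `CN(C)CCNc1n[c:7]([F:6])[c:3](-[c:9]2[n:1]n(Cc3ccc(C#N)cc3)c(=O)c3ccc[cH:5][c:4]32)[cH:8]c1Cl`

B: No bond forms or breaks: this is a rotation around the bond that joins two aromatic rings, through the flat form.

A: Then let us read the neighbours of that bond. What stands on each side of it?

B: Around C3-C9, C8 bears a hydrogen, C7 bears a fluorine, N1 is bare and C4 belongs to a fused ring. The fused ring is a benzene ring, and the carbon bonded to C4 carries H5, which points toward the pyridine.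

A: And the remaining groups?

B: The pyridine carries a chlorine on the carbon bonded to C8. Next to that chlorine, a side chain joins the ring through its amine nitrogen and ends in a dimethylamino group. On the other ring, the nitrogen bonded to N1 carries a benzyl group with a nitrile at the far end of its benzene ring, beside a carbonyl group. All of these stand away from C3-C9.

A: Where do the figures come from?

B: Behind the structures and energies stands OrbMol v2 (a neural network potential).

A: The drawing leaves the path open. How far do the rings turn, and which atoms pass each other?

B: The twist of one ring against the other goes from about 60° at the outset to 8° at the top and to about 60° at the finish. In the flat form C7 lines up with N1, and C8 with C4. At the top the torsion C7-C3-C9-C4 comes to 171°.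

A: Which edge carries the tighter contact, F6 against N1 or H8 against H5?

B: On the edge where C7 faces N1, the closest contact at the top is F6···N1 at 2.52 Å. At the top, where C8 meets C4, H8···H5 is down to 1.63 Å.

A: Do the bond and the angle beside it give way as well?

B: At the outset C3-C9 is 1.48 Å, at the top 1.50 Å, at the finish 1.48 Å. At the top the angle C8-C3-C9 comes to 125°; it is 122° at the outset and 122° at the finish.

A: What stands behind those geometries?

B: The potential was built to copy ωB97M-V in def2-TZVPD.

A: Then what does the passage cost?

B: Counting starts at the starting form, in gas-phase electronic energy. The path takes a climb of 11.5 kcal/mol to the saddle point. The barrier belongs to a single initial conformer.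

A: How does the path end?

B: The end lies at 0.2 kcal/mol against the start, which counts as level.

A: Does that cover both ways round?

B: Only this passage was computed, not the one that brings C7 past C4.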